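If one saddle point can be quoted with several numbers, which number is the barrier of this step?

Let us begin with the drawing: `c1ccc([C:9]#[N+:1][CH2-:6])cc1.C[C:3]#[C:5]c1ncco1>>C[C:3]1=[C:5](c2ncco2)[CH2:6][N:1]=[C:9]1c1ccccc1`. In the left-hand partner, C9 carries a phenyl ring and is triply bonded to N1, which has a formal positive charge. N1 also holds C6, a methylene end with a formal negative charge. In the alkyne, C3 carries a methyl group and C5 carries an oxazole ring, joined through its carbon between nitrogen and oxygen. Across the arrow, C9-C3 forms and C6-C5 forms. C3-C5 and N1-C9 are each drawn triple on the left and double on the right. The new ring of the product has five atoms.

The step drawn here, read from left to right, is a 1,3-dipolar cycloaddition of a nitrile ylide to an alkyne.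

Now your question can be split into smaller ones. How high is the saddle point on one stated way of counting? What happens to that height when the geometries stay and the method changes? And what happens when the molecules are given surroundings?

Each quoted number has to come with its way of counting, so we fix one. The level is ωB97M-V/def2-TZVP//B3LYP-D3(BJ)/def2-SVP in the gas phase and the energies are given in electronic energy, unless something else is named; a barrier is counted from the complex of the two partners. In the calculation, the number to start from is a barrier of 12.4 kcal/mol in electronic energy above the complex of the two partners at ωB97M-V/def2-TZVP//B3LYP-D3(BJ)/def2-SVP in the gas phase.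

Next, keep the structures in place and change the method alone. On the geometries optimised at B3LYP-D3(BJ)/def2-SVP, the saddle point's and those of the minima on both sides, the barrier in electronic energy above the complex of the two partners in the gas phase comes to 11.8 kcal/mol at B3LYP-D3(BJ)/def2-SVP, 12.5 kcal/mol at M06-2X/6-311+G(d,p), 10.8 kcal/mol at M06-2X/6-31G(d), 14.1 kcal/mol at ωB97X-D/def2-TZVP and 12.4 kcal/mol at ωB97M-V/def2-TZVP.

Each of these can also be set against the method that produced the geometries. Take one comparison of that kind. Set against B3LYP-D3(BJ)/def2-SVP, M06-2X/6-311+G(d,p)//B3LYP-D3(BJ)/def2-SVP moves the barrier, counted from the complex of the two partners, by 0.7 kcal/mol, which counts as about the same, both in electronic energy in the gas phase. Here is a second one. Set against B3LYP-D3(BJ)/def2-SVP, ωB97X-D/def2-TZVP//B3LYP-D3(BJ)/def2-SVP raises the barrier, counted from the complex of the two partners, by 2.3 kcal/mol, both in electronic energy in the gas phase.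

That leaves the third question, the surroundings of the molecules. Going from the gas phase to a conductor-like polarizable continuum model of acetonitrile at B3LYP-D3(BJ)/def2-SVP, in electronic energy, moves the barrier, counted from the complex of the two partners, by 0.2 kcal/mol, which counts as about the same. A second treatment comes next. Going from the gas phase to the SMD (solvation model based on density) continuum model of acetonitrile at B3LYP-D3(BJ)/def2-SVP, in electronic energy, moves the barrier, counted from the complex of the two partners, by 0.1 kcal/mol, which counts as about the same. A further pair of treatments closes the question. Going from the gas phase to a conductor-like polarizable continuum model of toluene at B3LYP-D3(BJ)/def2-SVP, in electronic energy, moves the barrier, counted from the complex of the two partners, by 0.1 kcal/mol, which counts as about the same. Then comes the last of them. Going from the gas phase to the SMD (solvation model based on density) continuum model of toluene at B3LYP-D3(BJ)/def2-SVP, in electronic energy, moves the barrier, counted from the complex of the two partners, by 0.1 kcal/mol, which counts as about the same.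

Where does the step lead, once the ring has closed?

The calculation ends the step with a -90.9 kcal/mol reaction energy in electronic energy between the minima at the two ends of the path at ωB97M-V/def2-TZVP//B3LYP-D3(BJ)/def2-SVP in the gas phase. The path also has a -85.4 kcal/mol reaction energy in electronic energy between the minima at the two ends of the path at B3LYP-D3(BJ)/def2-SVP in the gas phase.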